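Let us start with what you can read straight off the two molecules. The diene `[CH2:9]=[CH:5]/[CH:2]=[CH:8]/OC` carries a methoxy group on C8, one end of its four-carbon chain; the other end, C9, is a plain methylene end. Between them lie C2 and C5. The partner is the aldehyde `COC[CH:3]=[O:1]`: its carbonyl carbon C3 bears a hydrogen and a methoxymethyl group, and O1 is the carbonyl oxygen.

What has to happen to reach `COC[C@@H:3]1[O:1][CH2:9][CH:5]=[CH:2][C@H:8]1OC`? Two new bonds are needed. C8-C3 forms, joining the methoxy-bearing carbon to the carbonyl carbon, and C9-O1 forms, joining the methylene end to the oxygen. That closes a ring of six atoms, five carbons and one oxygen. Within the old diene, C8-C2 drops to a single bond, C5-C9 drops to a single bond, and C2-C5 rises to a double bond. The carbonyl bond C3-O1 drops to a single bond as well. Notice that C3 and C8 both become stereocentres in the product, each with its oxygen-bearing group attached.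

Now the questions. How high is the barrier for this ring closure? And how much does that number move when you keep the same structures and change only the level at which you evaluate their energy? The saddle point and the minima on both sides were optimised at B3LYP-D3(BJ)/def2-SVP, and every other level is a single point on those structures. A word on convention before any energy: unless something else is named, an energy here is an electronic energy at B3LYP-D3(BJ)/def2-SVP in the gas phase, and a barrier is counted from the separated molecules.

For the climb itself, the calculation gives a 21.9 kcal/mol barrier in electronic energy above the separated molecules at B3LYP-D3(BJ)/def2-SVP in the gas phase. What do the other functionals say? Take them one by one. With the first, the calculation gives a 24.2 kcal/mol barrier in electronic energy above the separated molecules at M06-2X/def2-SVP//B3LYP-D3(BJ)/def2-SVP in the gas phase. With the next functional, you find a 20.1 kcal/mol barrier in electronic energy above the separated molecules at PBE0-D3(BJ)/def2-SVP//B3LYP-D3(BJ)/def2-SVP in the gas phase. Keep that functional, change the basis set, and the calculation yields a 23.9 kcal/mol barrier in electronic energy above the separated molecules at PBE0-D3(BJ)/def2-TZVP//B3LYP-D3(BJ)/def2-SVP in the gas phase. The remaining functional gives a 25.6 kcal/mol barrier in electronic energy above the separated molecules at ωB97X-D/def2-SVP//B3LYP-D3(BJ)/def2-SVP in the gas phase.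

Where does the product lie? At the geometry's own level the calculation gives a reaction energy of -21.5 kcal/mol in electronic energy between the separate, relaxed molecules of the two sides at B3LYP-D3(BJ)/def2-SVP in the gas phase. In the same order as before, you get a reaction energy of -28.2 kcal/mol in electronic energy between the separate, relaxed molecules of the two sides at M06-2X/def2-SVP//B3LYP-D3(BJ)/def2-SVP in the gas phase. Then comes a reaction energy of -28.9 kcal/mol in electronic energy between the separate, relaxed molecules of the two sides at PBE0-D3(BJ)/def2-SVP//B3LYP-D3(BJ)/def2-SVP in the gas phase. After it stands a reaction energy of -23.0 kcal/mol in electronic energy between the separate, relaxed molecules of the two sides at PBE0-D3(BJ)/def2-TZVP//B3LYP-D3(BJ)/def2-SVP in the gas phase. The list closes with a reaction energy of -27.0 kcal/mol in electronic energy between the separate, relaxed molecules of the two sides at ωB97X-D/def2-SVP//B3LYP-D3(BJ)/def2-SVP in the gas phase.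

Now the shifts of the barrier, again level by level. According to the calculation, going from B3LYP-D3(BJ)/def2-SVP to M06-2X/def2-SVP//B3LYP-D3(BJ)/def2-SVP, in electronic energy in the gas phase, raises the barrier, counted from the separated molecules, by 2.3 kcal/mol. Next, going from B3LYP-D3(BJ)/def2-SVP to PBE0-D3(BJ)/def2-SVP//B3LYP-D3(BJ)/def2-SVP, in electronic energy in the gas phase, lowers the barrier, counted from the separated molecules, by 1.8 kcal/mol. With the other basis set, going from B3LYP-D3(BJ)/def2-SVP to PBE0-D3(BJ)/def2-TZVP//B3LYP-D3(BJ)/def2-SVP, in electronic energy in the gas phase, raises the barrier, counted from the separated molecules, by 2.0 kcal/mol. And finally, going from B3LYP-D3(BJ)/def2-SVP to ωB97X-D/def2-SVP//B3LYP-D3(BJ)/def2-SVP, in electronic energy in the gas phase, raises the barrier, counted from the separated molecules, by 3.7 kcal/mol.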